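`COC(=O)[C:6]1=[CH:10][C@@H:8]2[C:3](=O)[O:5][C@H:4]1[CH:2]=[C:1]2c1ncco1`

Let me read what is drawn. C4 and C8 are the two bridgehead carbons, and each carries one hydrogen. Three bridges of two atoms join them: C3 and O5, C10 and C6, C1 and C2. C3 carries a carbonyl oxygen and is bonded to C8 and to O5. O5 is bonded to C4. That is the bridge I watch. Next to C8 stands C1, which bears the oxazole ring. C1 is double-bonded to C2, and C2 is bonded to C4. Next to C4 stands C6, which bears the methyl ester group. C6 is double-bonded to C10, and C10 is bonded to C8. So the oxazole ring sits one carbon from C8, and the ester group sits one carbon from C4.

Now I write the reaction down: `COC(=O)[C:6]1=[CH:10][C@@H:8]2[C:3](=O)[O:5][C@H:4]1[CH:2]=[C:1]2c1ncco1>>COC(=O)[c:6]1[cH:10][cH:8][c:1](-c2ncco2)[cH:2][cH:4]1.O=[C:3]=[O:5]`. As drawn, from left to right, this step is a retro-Diels-Alder loss of carbon dioxide from the bicyclic adduct of a 2-pyrone and an alkyne.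

I list the drawn changes. C8-C3 breaks. C4-O5 breaks. O5-C3 rises to a double bond. C3 and O5 leave, with the carbonyl oxygen, as `O=C=O`. C1, C2, C4, C6, C8 and C10 stay in one ring, and that ring is the benzene ring of `COC(=O)[c:6]1[cH:10][cH:8][c:1](-c2ncco2)[cH:2][cH:4]1`. The ester group stays on C6, the oxazole ring stays on C1, and these two carbons stand para to each other.

That settles the drawing. Now I need the calculation. Energies are given in electronic energy at B3LYP-D3(BJ)/def2-SVP in the gas phase, unless something else is named, and a barrier is counted from the minimum at the reactant end of the path. Bond orders are Wiberg bond orders in the IAO basis and charges are IAO charges.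

I look at C8-C3 and C4-O5 in the calculation. 1% into the stretch of the path in which the bonds change, the electronic energy at B3LYP-D3(BJ)/def2-SVP in the gas phase stands at 3.7 kcal/mol above the minimum at the reactant end of the path; C8-C3 is 1.57 Å long (bond order 0.87), C4-O5 is 1.57 Å long (0.82). The path runs in one stage.

Where does the transition state lie? The transition state comes at 34% of the stretch of the path in which the bonds change. How far have the bond changes come there? Judged by how far the bond changes have come at the transition state, 38% on average (under 40% early, over 60% late), the transition state is early; the per cent of the stretch says where it lies on the way, which is another measure. How high is the barrier? The calculation finds a barrier in electronic energy above the minimum at the reactant end of the path at B3LYP-D3(BJ)/def2-SVP in the gas phase that comes to 13.6 kcal/mol, and next to it stands a barrier in electronic energy above the minimum at the reactant end of the path at ωB97M-V/def2-TZVP//B3LYP-D3(BJ)/def2-SVP in the gas phase that comes to 18.5 kcal/mol.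

Now I return to C8-C3 and C4-O5. 74% into the stretch of the path in which the bonds change, the electronic energy at B3LYP-D3(BJ)/def2-SVP in the gas phase stands at 7.1 kcal/mol below the minimum at the reactant end of the path; C8-C3 is 2.14 Å long (bond order 0.20), C4-O5 is 2.21 Å long (0.08). At 74% of that stretch the path is not yet at its end: the energy there lies 46.3 kcal/mol above the minimum at the product end of the path. The step carries a reaction energy of -53.4 kcal/mol in electronic energy between the minima at the two ends of the path at B3LYP-D3(BJ)/def2-SVP in the gas phase.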